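Look at the two structures as drawn before you think of any energy. The nucleophile is `C[O-:4]`: a methyl group on an oxygen, O4, that carries the negative formal charge. The substrate is `COC[CH2:6][Br:5]`. Its reacting carbon, C6, is a methylene carbon bonded to Br5, and its other neighbour is a second methylene carbon that bears a methoxy group. What has to happen? The O4-C6 bond forms and the C6-Br5 bond breaks, which leaves `COCCOC` and `[Br-]`.

What would you say about the energies from the drawing alone? A forecaster who saw only the structures expected the neighbouring ether oxygen to change the displacement only slightly from that of a plain primary bromide. The forecaster reasoned that the charge would be spread over two heavy atoms at the top of the path, so the medium should stabilise the separate reactants somewhat more than the transition state. It reasoned that this should push the barrier up and should take away any pronounced complex ahead of it. For the reaction energy, the forecaster argued that a carbon-oxygen bond would replace a weaker carbon-bromine bond, and that the charge would be better accommodated on bromide than on the alkoxide oxygen.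

Now you need a convention, and here it is: what follows is electronic energy at ωB97M-V/def2-TZVP on geometries from B3LYP-D3(BJ)/ma-def2-SVP (with p functions on hydrogen) in a conductor-like polarizable continuum model of acetonitrile wherever nothing else is named, with each barrier counted from the separated molecules; the geometries were optimised in that medium too. With that settled, the climb to the saddle point comes out as a 4.3 kcal/mol barrier in electronic energy above the separated molecules at ωB97M-V/def2-TZVP//B3LYP-D3(BJ)/ma-def2-SVP (with p functions on hydrogen) in a conductor-like polarizable continuum model of acetonitrile. On the height of that climb, the blind forecast of 23.0 kcal/mol for the barrier in electronic energy above the separated molecules at ωB97M-V/def2-TZVP//B3LYP-D3(BJ)/ma-def2-SVP (with p functions on hydrogen) in a conductor-like polarizable continuum model of acetonitrile was 18.7 kcal/mol too high. The balance between the two sides is a reaction energy of -55.0 kcal/mol in electronic energy between the separate, relaxed molecules of the two sides at ωB97M-V/def2-TZVP//B3LYP-D3(BJ)/ma-def2-SVP (with p functions on hydrogen) in a conductor-like polarizable continuum model of acetonitrile. The blind forecast of -26.0 kcal/mol for the reaction energy in electronic energy between the separate, relaxed molecules of the two sides at ωB97M-V/def2-TZVP//B3LYP-D3(BJ)/ma-def2-SVP (with p functions on hydrogen) in a conductor-like polarizable continuum model of acetonitrile was 29.0 kcal/mol too high.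

From where else can you count? The two partners form a complex, and from it the same saddle point stands as a 9.3 kcal/mol barrier in electronic energy above the complex of the two partners at ωB97M-V/def2-TZVP//B3LYP-D3(BJ)/ma-def2-SVP (with p functions on hydrogen) in a conductor-like polarizable continuum model of acetonitrile. In electronic energy at this level, the complex lies further below the separated molecules than the forecaster expected. At the level of the geometries themselves, counted from the complex of the two partners the barrier in electronic energy at B3LYP-D3(BJ)/ma-def2-SVP (with p functions on hydrogen) in a conductor-like polarizable continuum model of acetonitrile is 2.8 kcal/mol higher than counted from the separated molecules. Keep basis-set superposition in mind: with a double-zeta basis, partners that sit close use each other's basis functions, so the complex and the saddle point both come out a few kcal/mol too low relative to the separated molecules.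

And what do other levels make of the same geometries? Side by side, on the geometries optimised at B3LYP-D3(BJ)/ma-def2-SVP (with p functions on hydrogen), the saddle point's and those of the minima on both sides, the barrier in electronic energy above the separated molecules in a conductor-like polarizable continuum model of acetonitrile comes to 4.4 kcal/mol at B3LYP-D3(BJ)/ma-def2-SVP (with p functions on hydrogen), 1.3 kcal/mol at B3LYP-D3(BJ)/def2-TZVP, 4.4 kcal/mol at M06-2X/def2-TZVP and 4.3 kcal/mol at ωB97M-V/def2-TZVP.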